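`COC[NH2+:1][BH3-:8].FC(F)(F)[C:4](c1ccoc1)=[O:3]`

What does swapping the 3-furyl group on C4 for an ethyl group do to this reaction?

Start with the bonds, as drawn for the 3-furyl member: `COC[NH2+:1][BH3-:8].FC(F)(F)[C:4](c1ccoc1)=[O:3]>>COC[NH:1][BH2:8].FC(F)(F)[C@@H:4](c1ccoc1)[OH:3]`. H1-O3 and H8-C4 form, H1-N1 and B8-H8 break, and C4-O3 drops to a single bond. H1 moves from N1 to O3 and H8 moves from B8 to C4, in the same step. The ethyl member is drawn with the same labels: `COC[NH2+:1][BH3-:8].CC[C:4](C(F)(F)F)=[O:3]>>COC[NH:1][BH2:8].CC[C@@H:4](C(F)(F)F)[OH:3]`.

One thing differs between the two: the group on C4. It stands directly on an atom that takes on a new bond, H8-C4, and that also carries O3. The trifluoromethyl group on C4 and the whole of the other molecule, `[BH3-][NH2+]COC`, stay as they are in both. Two questions are open, then. What does the swap do to the barrier? And how far has each of the four bonds come at each transition state?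

Take the barrier. Throughout, energies are given in electronic energy at ωB97M-V/def2-TZVP//B3LYP-D3(BJ)/def2-SVP in the gas phase and a barrier is counted from the separated molecules, unless something else is named. For this pair, from the ethyl member to the 3-furyl member the barrier in electronic energy above the separated molecules at ωB97M-V/def2-TZVP//B3LYP-D3(BJ)/def2-SVP in the gas phase goes up by 2.9 kcal/mol, from -0.2 kcal/mol to 2.7 kcal/mol.

Now the transition states, where the bond orders are of Wiberg's kind, in the IAO basis, at B3LYP-D3(BJ)/def2-SVP. The group stands on C4. The next bond to ask about is H8-C4. Is it further on than the two bonds around H1? At the transition state of the 3-furyl member, H8-C4 is further along than H1-O3, and at the transition state of the 3-furyl member, H8-C4 is further along than H1-N1. Turning to the ethyl member, at the transition state of the ethyl member, H1-O3 is less advanced than H8-C4, and at the transition state of the ethyl member, H1-N1 is less advanced than H8-C4.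

Then comes the bond that gives up H8. B8-H8 is further along than H1-O3 at the transition state of the 3-furyl member, and B8-H8 is further along than H1-N1 at the transition state of the 3-furyl member. For the ethyl member, B8-H8 is further along than H1-O3 at the transition state of the ethyl member, and at the transition state of the ethyl member, H1-N1 is less advanced than B8-H8. Within that member, B8-H8 and H8-C4 are about equally far along at the transition state of the ethyl member.

What of H1, on its way from N1 to O3? H1-O3 and H1-N1 are about equally far along at the transition state of the 3-furyl member, and H1-O3 and H1-N1 are about equally far along at the transition state of the ethyl member.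

Now set the two members side by side: the two members are about the same in the H1-O3 distance, the H8-C4 distance, the H1-N1 distance, the B8-H8 distance, the mean share of their change in bond order that the four forming and breaking bonds have made and the synchronicity, all at the transition state. Where do they stand on the path? The transition state is early in both members.

As for where the step ends, the reaction energy in electronic energy between the separate, relaxed molecules of the two sides at ωB97M-V/def2-TZVP//B3LYP-D3(BJ)/def2-SVP in the gas phase for the ethyl member, -27.6 kcal/mol, is lower than that for the 3-furyl member, -24.5 kcal/mol.

One comparison of the barriers remains for you to weigh: the barrier in electronic energy above the separated molecules at B3LYP-D3(BJ)/def2-SVP in the gas phase for the 3-furyl member, -4.8 kcal/mol, is higher than that for the ethyl member, -7.9 kcal/mol.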